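`O=c1o[cH:4][cH:7][cH:6][c:2]1C(F)(F)F.CS[C:3]#[CH:8]>>CS[C:3]1=[CH:8][C@H:4]2OC(=O)[C@:2]1(C(F)(F)F)[CH:6]=[CH:7]2`

`O=c1o[cH:4][cH:7][cH:6][c:2]1C(F)(F)F.CC(C)(C)[C:3]#[CH:8]>>CC(C)(C)[C:3]1=[CH:8][C@H:4]2OC(=O)[C@:2]1(C(F)(F)F)[CH:6]=[CH:7]2`

Each of the two reactions drawn here, read from left to right, is a Diels-Alder reaction of a 2-pyrone with an alkyne.

The single change between the two structures is the group on C3 of the alkyne: a methylthio group in the methylthio member, a tert-butyl group in the tert-butyl member. The pyrone, the same in both, is a six-membered lactone ring. Its ring oxygen is bonded to C4 and its carbonyl carbon to C2; the ring runs on from C4 through C7 and C6 to C2, and C2 carries a trifluoromethyl group. Each alkyne is terminal: C8 bears hydrogen and C3 bears the varied group. In both reactions two bonds form, C2-C3 and C4-C8, and no bond is drawn as breaking. C3-C8 goes from a triple bond to a double bond. In the pyrone ring, C2-C6 and C7-C4 each drop to a single bond, and C6-C7 rises to a double bond. The varied group sits directly on a reacting atom: C3 gains a bond to C2, the atom that bears the trifluoromethyl group. Each product is a bicyclic lactone with C2 and C4 as bridgeheads, joined by three bridges of two atoms each: C3 and C8, C6 and C7, and the carbonyl carbon with the lactone oxygen. The varied group remains on C3, now an atom of a carbon-carbon double bond.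

Both kinds of energy rest on the geometries computed at B3LYP-D3(BJ)/def2-SVP, and the harmonic frequencies are computed there too; two barriers that lie 1.0 kcal/mol or less apart count as too close to call; both members' barriers are counted from the separated molecules; the level B3LYP-D3(BJ)/def2-SVP and the gas phase apply to every barrier here; the zero-point-corrected energy is the electronic energy plus the zero-point energy of the harmonic vibrations.

In electronic energy one finds a barrier of 14.7 kcal/mol for the methylthio member and of 18.9 kcal/mol for the tert-butyl member; between the two lies a gap of 4.2 kcal/mol, the methylthio member being the lower.

In the zero-point-corrected energy, the methylthio member has a barrier of 15.4 kcal/mol and the tert-butyl member one of 19.6 kcal/mol; between the two lies a gap of 4.2 kcal/mol, the methylthio member being the lower.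

From electronic energy to the zero-point-corrected energy the methylthio member's barrier moves by +0.7 kcal/mol and the tert-butyl member's by +0.7 kcal/mol: taken as the tert-butyl member's barrier less the methylthio member's, the gap is +4.2 kcal/mol before the change and after, the same to the tenth.

Among 533 counted pairs that 315 reactions of the class form, a gap moves by 0.2 kcal/mol in the median where a barrier moves by 0.7 kcal/mol (sizes alone), and by 0.3 kcal/mol or less in eight pairs of ten; where the gap is called in electronic energy, in 344 pairs, the order holds in the zero-point-corrected energy in 336, turns in none and is too close to call in 8; the count takes in this pair too.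

When a further pair of the class is taken up, the gap in electronic energy carries over to the zero-point-corrected energy as it is, within 0.3 kcal/mol in eight cases of ten; a barrier by itself moves by 0.7 kcal/mol in the median, at least twice as far as a gap (0.2 kcal/mol); what is counted is what the change of the kind of energy does to a pair's gap, not the error of the harmonic treatment.

With 0.0 kcal/mol, the move of this pair's gap lies within the allowance of 0.3 kcal/mol; and the order stands: the lower barrier is the methylthio member's in electronic energy and in the zero-point-corrected energy.

How often such an estimate holds was counted on some computed cases of the class; for further cases it may hold less often.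

The electronic barriers are better taken from ωB97M-V/def2-TZVP, which on the same geometries gives 23.2 kcal/mol for the methylthio member and 26.0 kcal/mol for the tert-butyl member.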